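In `N#C[C:2]#[N+:7][O-:4]` the carbon C2 carries a cyano group on one side and is triply bonded to N7 on the other; N7 bears the formal positive charge and its neighbour O4 the negative one. The three atoms C2, N7 and O4 make up the reacting unit of this partner. In `CC[C:8](C(=O)OC)=[CH2:6]` the double bond joins two differently substituted carbons. C6 is a plain methylene end, whereas C8 holds both an ethyl group and a methyl ester group and has no hydrogen of its own.

The product `CC[C@:8]1(C(=O)OC)[O:4][N:7]=[C:2](C#N)[CH2:6]1` shows what has to happen. C2-C6 forms, and O4-C8 forms, so a ring of five atoms closes, made of C2, N7, O4, C8 and C6. As drawn, C2-N7 drops to a double bond and C6-C8 drops to a single bond. The cyano group stays on C2, and the ethyl and ester groups stay on C8, which becomes a stereocentre bonded to the ring oxygen. The whole change reads `N#C[C:2]#[N+:7][O-:4].CC[C:8](C(=O)OC)=[CH2:6]>>CC[C@:8]1(C(=O)OC)[O:4][N:7]=[C:2](C#N)[CH2:6]1`. At the saddle point the reacting atoms form a ring of five atoms, and the ester carbonyl group is s-cis to the reacting C6-C8 double bond.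

The drawing leaves several things open. Do the carbon-carbon bond and the carbon-oxygen bond develop side by side, or one after the other? Where on the path does the transition state lie? How high is the climb?

Two conventions are needed to follow the path. On the bonding descriptors, the charges are IAO charges and the bond orders are of Wiberg's kind, in the IAO basis. On the energies, unless something else is named, an energy here is an electronic energy at B3LYP-D3(BJ)/def2-SVP in the gas phase, and a barrier is counted from the complex of the two partners.

Near the reactant end of the path the thing to inspect is the pair of gaps between the partners, from C2 to the methylene carbon and from O4 to the substituted carbon. The computed profile shows that at 4% of the stretch of the path in which the bonds change the electronic energy at B3LYP-D3(BJ)/def2-SVP in the gas phase is 9.5 kcal/mol above the complex of the two partners, with C2-C6 at 2.51 Å (bond order 0.08), O4-C8 at 2.65 Å (0.04).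

The next matter is the location of the top. According to the calculation, the transition state lies at 25% of the stretch of the path in which the bonds change, and judged by how far the bond changes have come, the transition state is early. The height of that top comes out as a barrier of 13.2 kcal/mol in electronic energy above the complex of the two partners at B3LYP-D3(BJ)/def2-SVP in the gas phase. A single-point refinement on the same geometry yields a barrier of 15.0 kcal/mol in electronic energy above the complex of the two partners at ωB97M-V/def2-TZVP//B3LYP-D3(BJ)/def2-SVP in the gas phase.

Beyond the saddle point the same two contacts remain the quantities to watch, now on the product side, along with the energy relative to the starting complex. There, at 75% of the stretch of the path in which the bonds change the electronic energy at B3LYP-D3(BJ)/def2-SVP in the gas phase is 14.7 kcal/mol below the complex of the two partners, with C2-C6 at 1.56 Å (bond order 0.93), O4-C8 at 1.98 Å (0.58).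

What remains is the question of sequence and of the form of the profile. In the calculation the path has a single stage. As for the two new bonds, along the path O4-C8 lags behind C2-C6.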